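`[CH:4]#[N+:3][CH2-:9].C[CH:8]=[O:6]`

The single change between the two reactions is one group on C4: this carbon carries a hydrogen in `C#[N+][CH2-]` and an ethyl group in `[CH2-][N+]#CCC`. Each of these molecules meets the same partner, `CC=O`, and the reacting atoms carry the same labels in both reactions. The hydrogen member is drawn as `[CH:4]#[N+:3][CH2-:9].C[CH:8]=[O:6]>>C[C@H:8]1[CH:4]=[N:3][CH2:9][O:6]1`, the ethyl member as `CC[C:4]#[N+:3][CH2-:9].C[CH:8]=[O:6]>>CC[C:4]1=[N:3][CH2:9][O:6][C@H:8]1C`. Two bonds form, C4-C8 and C9-O6, while N3-C4 drops from a triple to a double bond and C8-O6 drops to a single bond. The products `C[C@H:8]1[CH:4]=[N:3][CH2:9][O:6]1` and `CC[C:4]1=[N:3][CH2:9][O:6][C@H:8]1C` are five-membered rings. The varied group sits directly on C4, an atom that gains a bond, and C4 is separated from C9, the carbon of the other new bond, by N3.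

What does the ethyl group do to the barrier? How far has each new bond come at the transition state, and does a group on C4 touch only C4-C8, or C9-O6 as well? Where does the step end?

As for the energies, the level is ωB97M-V/def2-TZVP//B3LYP-D3(BJ)/def2-SVP in the gas phase and the energies are given in electronic energy, unless something else is named; a barrier is counted from the separated molecules. In the calculation, going from the hydrogen member to the ethyl member lowers the barrier in electronic energy above the separated molecules at ωB97M-V/def2-TZVP//B3LYP-D3(BJ)/def2-SVP in the gas phase by 2.0 kcal/mol, from 2.6 kcal/mol to 0.6 kcal/mol.

Each member now has its own transition state to inspect. The group stands on C4, and the bond to ask about next is C4-C8. The optimised geometries show lengths of 2.10 Å for C4-C8 and 2.39 Å for C9-O6 at the transition state of the hydrogen member and lengths of 2.11 Å for C4-C8 and 2.48 Å for C9-O6 at the transition state of the ethyl member. Progress along the step is read from the bonds themselves, and here bond orders are Wiberg bond orders in the IAO basis, at B3LYP-D3(BJ)/def2-SVP. With that measure in hand, the two members are about the same in the C4-C8 distance, the mean share of their change in bond order that the two forming bonds have made and the synchronicity, all at the transition state. Which of the two new bonds has come further in the ethyl member? At the transition state of the ethyl member, C4-C8 is further along than C9-O6.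

The other new bond, C9-O6, has no atom in common with C4. How long is it in each member? C9-O6 at the transition state of the ethyl member, 2.48 Å, is longer than that bond at the transition state of the hydrogen member, 2.39 Å. For the place of the saddle point along the path, the transition state is early in both members.

The step ends in the ring drawn above, and for the two products the reaction energy in electronic energy between the separate, relaxed molecules of the two sides at ωB97M-V/def2-TZVP//B3LYP-D3(BJ)/def2-SVP in the gas phase for the hydrogen member, -60.6 kcal/mol, is higher than that for the ethyl member, -63.1 kcal/mol. A second pair of barriers stands beside the first: the barrier in electronic energy above the separated molecules at B3LYP-D3(BJ)/def2-SVP in the gas phase for the ethyl member, -1.1 kcal/mol, is lower than that for the hydrogen member, 1.3 kcal/mol.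

Does the C9-O6 distance at the transition state go along with the barrier in this pair?

In this pair the lower barrier in electronic energy above the separated molecules at ωB97M-V/def2-TZVP//B3LYP-D3(BJ)/def2-SVP in the gas phase goes with the longer C9-O6 distance at the transition state.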